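In `C=[C:3]=[C:1](C)/[CH:9]=[CH:8]\N>>C=[C:3]1[C:1]2(C)[CH:9]1[CH:8]2N`, which bonds have to be made and broken, and what barrier does this step carry in two kinds of calculation? A class here gathers steps in which the same bonds change; in this step two carbon-carbon bonds form and two carbon-carbon double bonds become single bonds; its fellow members are steps that start from one molecule, from a public data set, recomputed here. The sorting looks at the changing bonds and at which of them share an atom, at nothing beyond in the molecule; the members hold up to 9 non-hydrogen atoms. The bonds to be made are C1-C8 and C9-C3. C1-C3 drops to a single bond, C9-C8 drops to a single bond, and no bond breaks. The reactant is an open-chain allene: a methylene end is double-bonded to C3, and C3 is double-bonded to C1. C1 carries a methyl group and is singly bonded to C9. C9 bears one hydrogen and is double-bonded to C8, and C8 bears one hydrogen and an amino group, drawn cis to C1 across C9-C8. The reacting atoms are thus the four carbons C3, C1, C9 and C8. The product is bicyclic: C9-C3 closes the three-membered ring of C1, C3 and C9, and C1-C8 closes the three-membered ring of C1, C8 and C9, the two rings sharing C1-C9. C1 now bears the methyl group and three ring bonds, C3 carries the methylene end outside the ring, C9 has one hydrogen, and C8 has one hydrogen and the amino group. Counted from the minimum at the reactant end of the path: electronic energies, gas phase, geometries from B3LYP-D3(BJ)/def2-SVP throughout. From B3LYP-D3(BJ)/def2-SVP to ωB97M-V/def2-TZVP this step's barrier goes from 74.9 kcal/mol to 73.0 kcal/mol: by -1.9 kcal/mol. Eight of ten of the 53 steps of its class computed alike show a move between -5.1 kcal/mol and +2.6 kcal/mol, with a median of +0.1 kcal/mol: this step lies inside that span. A small median move, +0.1 kcal/mol: the allowance is what to mind; take the barrier at B3LYP-D3(BJ)/def2-SVP of a next step computed alike and add the median of its class; the barrier at ωB97M-V/def2-TZVP should lie within 5.2 kcal/mol of that: in the class itself that held for eight of ten or more of the steps. On this step itself the barrier at B3LYP-D3(BJ)/def2-SVP lies 1.9 kcal/mol from the one at ωB97M-V/def2-TZVP; the median added brings it to 75.0 kcal/mol, 2.0 kcal/mol away: within the allowance; for this one step adding the median widens the miss. This step belongs to the 53 steps counted.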